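How high is the barrier when one ring of these molecules has to swing through the plane of the other? We put two drawings on the board: `FC(F)(c1c[c:8]([c:4](-[n:5]2[n:6]nc([c:1]2[CH3:7])CCC)[c:3]([Br:2])c1)Br)F`, our case A, and `c1c(F)c[c:14]([c:12]([cH:11]1)-[n:10]1[c:16]([CH3:9])c(n[n:15]1)-c1cc2c(C(=O)N(C(C)C)C2)cc1)F`, our case B. The step, each time, is a rotation around the bond that joins two aromatic rings, through the plane. In each drawing a five-membered ring holding three nitrogens in a row carries, on an end nitrogen, a six-membered carbon ring, and the single bond joining them is the axis we care about: N5-C4 in case A, N10-C12 in case B. OrbMol v2 (a neural network potential) supplied both energies and geometries. Before any energy goes up, we read the neighbours of each axis, atom by atom: the five-membered side looks alike in the two drawings, and the six-membered side is where they part ways.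

Next to the axis of case A, C1 bears a methyl group, N6 is bare, C8 bears a bromine and C3 bears a bromine. We take the six-membered ring in hand and rotate it, tracking each neighbour as it comes round. Going through the plane brings C1 of case A past C3 and N6 past C8. At the top the twist of one ring against the other of case A comes to 6°; it is about 90° at the outset and about 90° at the finish. At the top, where C1 of case A meets C3, H7···Br2 is down to 2.71 Å. Gas-phase electronic energy is meant, counted from the starting form. We write on the board a climb of 32.4 kcal/mol to the saddle point for case A. Each barrier comes from one starting conformer only. We let the ring carry on past the top and down to the finish. The end minus the start of case A comes to 0.0 kcal/mol, and the two count as level.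

Now we wipe our hands and repeat the walk on the second drawing. Of the four atoms beside the axis of case B, N15 is bare, C16 bears a methyl group, C11 bears a hydrogen and C14 bears a fluorine. We use the same hand on the same kind of ring, with a fluorine and a hydrogen now standing where the bromines stood. At the top C16 of case B faces C11 and N15 faces C14. The twist of one ring against the other of case B moves from about 55° through 3° at the top to about 75°. Where C16 of case B passes C11, the nearest approach is H9···H11 at 2.03 Å. Beside the first entry we put a barrier of 10.0 kcal/mol for case B. The step of case B ends 1.6 kcal/mol above its start.

We set the two entries side by side. Case B passes over a barrier 22.4 kcal/mol lower than that of case A. Then we look away from the axis: case A has a propyl chain on its five-membered ring and a trifluoromethyl group opposite the axis, while case B has a fluorine opposite the axis and, on its five-membered ring, a benzene ring fused to a five-membered amide ring with an isopropyl group on nitrogen. These molecules differ in more than the groups next to the axis. One note goes in the corner of the board, about the model behind these figures. The potential was built to copy ωB97M-V/def2-TZVPD. A second note beside it concerns the path we drew. Each molecule has a single located transition state here, and more may exist.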